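`[H]/N=[C:9](/C)[C@H:7](O)[C@@H:3]1C[N:5]1C`

A: The forecaster's first thought was that N5 should reach across to C9. It reasoned that the aziridine nitrogen would act as a nucleophile. It thought the imine carbon should be a willing partner for it.

B: Let me read the drawing for myself. The reactant is `[H]/N=[C:9](/C)[C@H:7](O)[C@@H:3]1C[N:5]1C`. N5 sits in a three-membered ring with C3, C3 is bonded to C7, and C7 bears the hydroxyl group and is bonded to C9.

A: And the product is `[H]/N=[C:9](/C)[N:5](C)C/[CH:3]=[CH:7]\O`. Between the two drawings N5-C9 forms, N5-C3 breaks and C9-C7 breaks. C7-C3 rises to a double bond. The four labelled atoms form a ring of four at the transition state.

B: What did the forecaster make of the barrier?

A: The forecaster argued that opening the small ring should make the stretching of N5-C3 cheaper. It reasoned that a four-centre exchange would be geometrically awkward. It expected the carbon-carbon cleavage to keep the barrier high, since neither side would offer a good leaving group.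

B: And the geometry?

A: It pictured N5-C9 as partly made at the saddle point, and it pictured N5-C3 as stretched beyond a normal single bond. The forecaster judged that forming and breaking would be balanced, so it expected a central transition state.

B: Then the geometry from the calculation.

A: The saddle point shows lengths of 1.76 Å for C9-C7 and 1.81 Å for N5-C3 and 1.56 Å for N5-C9 at the transition state. On the two bonds to nitrogen: N5-C9 at the transition state, 1.56 Å, is shorter than N5-C3, 1.81 Å.

B: Lengths are one gauge. What do the bond orders say, and how are they defined?

A: On the definitions: the charges are IAO charges and the bond orders are of Wiberg's kind, in the IAO basis, at B3LYP-D3(BJ)/def2-SVP on the data set's geometries. The calculation gives an N5-C9 bond order of 0.80 at the transition state, beside an N5-C3 bond order of 0.54 and a C9-C7 bond order of 0.65. The bond between the two carbon atoms of the coming alkene has a C7-C3 bond order of 1.12.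

B: How far has each come?

A: In shares of the change: N5-C9 has made 74% of its change in bond order, N5-C3 has made 45% of its change in bond order, and C9-C7 has made 32% of its change in bond order. On the new bond against the ring bond: at the transition state, N5-C9 is further along than N5-C3. Against the carbon-carbon bond: at the transition state, N5-C9 is further along than C9-C7. So forming runs ahead of breaking, where the forecaster had expected the two to be balanced. As an average, the three forming and breaking bonds have made 51% of their change in bond order on average at the transition state.

B: Any charge built up on the four atoms?

A: The calculation gives a charge of 0.23 e on C9 and a charge of -0.12 e on N5. The two alkene carbons carry a charge of -0.02 e on C3 and a charge of 0.00 e on C7.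

B: Now the energies. What is the convention?

A: For all of them, barriers are counted from the reactant as the data set optimised it on its own; unless something else is named they are given in electronic energy, in the gas phase, at B3LYP-D3/TZVP. Bond orders and charges are ours, at B3LYP-D3(BJ)/def2-SVP on the geometries of the RGD1 data set; the energies are that set's own, at B3LYP-D3/TZVP; the set assigned the saddle point to this reaction with a trained classifier, and it reports no path followed from it at a DFT level. The data set lists this step in the opposite direction: the side told here as the reactant is the one that it lists as the product, and the barrier told here is counted from the data set's own energies of the saddle point and of that side.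

B: How high is it?

A: The calculation gives a barrier of 59.5 kcal/mol in electronic energy at B3LYP-D3/TZVP in the gas phase (above the reactant as the data set optimised it on its own).

B: And the balance between the two sides?

A: The calculation gives a reaction energy of -14.9 kcal/mol in electronic energy at B3LYP-D3/TZVP in the gas phase (between the molecules of the two sides, each as the data set optimised it on its own). The way back faces a 74.4 kcal/mol reverse barrier in electronic energy at B3LYP-D3/TZVP in the gas phase (above the product as the data set optimised it on its own).

B: Take the items one at a time, then. The barrier?

A: On the barrier: the blind forecast of 45.0 kcal/mol for the barrier in electronic energy at B3LYP-D3/TZVP in the gas phase (above the reactant as the data set optimised it on its own) came out 14.5 kcal/mol too low.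

B: The ring bond?

A: On N5-C3: the blind forecast of 2.02 Å for N5-C3 at the transition state came out 0.21 Å too long.

B: The new bond?

A: On N5-C9: the forecast of 1.90 Å for N5-C9 came out 0.34 Å too long.

B: And the position of the saddle point?

A: On the position: the blind forecast that the transition state would be central holds: the saddle point is central.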